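`O=[C:9]=[C:7](F)F.CC(=O)[C:4]#[C:8]C(F)(F)F`

Notes to self on this step, structures first. On the left sit two small molecules. In the ketene, C9 carries the oxygen and a double bond to C7, and it has nothing else on it; C7 carries two fluorines. In the alkyne, C4 and C8 are joined by a triple bond. C4 bears the acetyl group and C8 bears the trifluoromethyl group, and neither alkyne carbon has a hydrogen on it. As drawn: `O=[C:9]=[C:7](F)F.CC(=O)[C:4]#[C:8]C(F)(F)F>>CC(=O)[C:4]1=[C:8](C(F)(F)F)[C:9](=O)[C:7]1(F)F`. As drawn, from left to right, this step is a [2+2] cycloaddition of a ketene with an alkyne to a cyclobutenone.

Reading the right side against the left, two bonds form, C7-C4 and C9-C8. So C7 ends up on the carbon with the acetyl group, and C9 on the carbon with the trifluoromethyl group. C7-C9 is drawn double on the left and single on the right; C8-C4 is drawn triple on the left and double on the right. The product as drawn holds a four-membered ring. The oxygen stays on C9, the two fluorines stay on C7, and the acetyl and trifluoromethyl groups stay on their carbons.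

Housekeeping now. Unless the sentence names something else, read every energy as electronic energy at B3LYP-D3(BJ)/def2-SVP in the gas phase and every barrier as measured from the complex of the two partners. Bond orders are Wiberg bond orders in the IAO basis and charges are IAO charges.

Where on the path does the transition state lie? The transition state comes at 10% of the stretch of the path in which the bonds change. The atoms to look at there are C9 and C8, then C7 and C4: at 10% of the stretch of the path in which the bonds change, the electronic energy at B3LYP-D3(BJ)/def2-SVP in the gas phase is 9.5 kcal/mol above the complex of the two partners, with C7-C4 at 2.86 Å (bond order 0.08), C9-C8 at 2.05 Å (0.28). In the calculation, the climb on the way to C7-C4 and C9-C8 comes out as a 9.5 kcal/mol barrier at B3LYP-D3(BJ)/def2-SVP in the gas phase, in electronic energy, above the complex of the two partners, and beside it stands a 13.5 kcal/mol barrier at ωB97M-V/def2-TZVP//B3LYP-D3(BJ)/def2-SVP in the gas phase, in electronic energy, above the complex of the two partners.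

How far have C7-C4 and C9-C8 come at the transition state? Early or late is judged here by the bond orders: on average the two forming bonds have come 19% of their way at the transition state (early under 40%, late over 60%), which makes it early; the place on the way, in per cent of the stretch, is a second measure. Which of C7-C4 and C9-C8 has come further there? C9-C8 is further along than C7-C4 at the transition state.

Do C7-C4 and C9-C8 change together or one after the other? Along the path C9-C8 changes before C7-C4. The path runs in two stages through a single transition state, with no minimum between them.

Then the pair to watch is C7 and C4: at 50% of the stretch of the path in which the bonds change, the electronic energy at B3LYP-D3(BJ)/def2-SVP in the gas phase is 3.1 kcal/mol below the complex of the two partners, with C7-C4 at 2.57 Å (bond order 0.30), C9-C8 at 1.53 Å (0.83). From the point at 50% of that stretch the energy has 65.3 kcal/mol yet to fall to the minimum at the product end of the path. The calculation gives the step a -68.4 kcal/mol reaction energy at B3LYP-D3(BJ)/def2-SVP in the gas phase, in electronic energy, between the minima at the two ends of the path.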